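`C(n1c2ccccc2nc1N1CC[N:8](CCC1)CCC)COCC.[CH3:3][Br:1]`

A: The bonds at stake are N8-C3 and C3-Br1, in `C(n1c2ccccc2nc1N1CC[N:8](CCC1)CCC)COCC.[CH3:3][Br:1]>>CCC[N@+:8]1([CH3:3])CCCN(c2nc3ccccc3n2CCOCC)CC1.[Br-:1]`. N8-C3 forms and C3-Br1 breaks.

B: What do the structures say about the two sides?

A: The substrate has a seven-membered ring with two nitrogens. N8 bears the propyl group. In the product it bears C3 as well and carries a formal positive charge, and Br1 stands alone as bromide. In kind, the step is an SN2 attack on an alkyl halide by a tertiary amine.

B: Then there is one saddle point to ask about. How high is it? And is one number enough to call "the barrier", once we ask which kind of energy and which zero?

A: Let us fix the terms. For what comes, the measure is gas-phase electronic energy, from the isolated molecules, except where stated. The neural network potential OrbMol v2 gave both energies and geometries. On these terms the saddle point has a barrier of 22.1 kcal/mol, in electronic energy, above the isolated molecules. The path started from one initial conformer.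

B: That is the bare electronic energy. What happens when we change the kind of energy?

A: The next kind available here is free energy, with a special treatment of the low modes. That treatment places the contribution of each vibration between that of an oscillator and that of a free rotor, and the softer the vibration, the closer to the rotor. On the scale of free energy (1 atm, 298 K, low modes after Grimme), the barrier from the separate molecules lies 13.9 kcal/mol above its value in electronic energy. The same saddle point then stands at a barrier of 36.0 kcal/mol, in free energy, above the separate molecules.

B: Now the zero. Where else can the count begin?

A: With the two partners held together at the reactant side. From the partners' complex the electronic barrier is 6.1 kcal/mol higher than from the separate molecules. The figure from there is a barrier of 28.2 kcal/mol, in electronic energy, above the complex of the two partners.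

B: And the free-energy figure from that same zero?

A: It comes out as a barrier of 29.9 kcal/mol, in free energy, above the complex of both partners. The potential aims to copy ωB97M-V/def2-TZVPD.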